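Read from the drawing, a methoxy group and a methylamino group stand on neighbouring carbons in `C[O:2][CH2:4][C@@H:8](C)[NH:9]C>>C[O:2][C@@H:8](C)[CH2:4][NH:9]C`. The bonds that change in this step: a carbon-nitrogen bond forms, a carbon-oxygen bond forms, a carbon-nitrogen bond breaks and a carbon-oxygen bond breaks; the members of its class, steps that start from one molecule, drawn from two public data sets and recomputed here, share this pattern. For the class it counts which bonds change and which of them share an atom, nothing else in the molecule; no member has more than 10 non-hydrogen atoms. The reactant `C[NH:9][C@H:8](C)[CH2:4][O:2]C` is an open chain that holds an ether and a secondary amine, and it has no ring. Its methylene carbon C4 bears two hydrogens and the oxygen O2, whose other partner is a methyl group. C4 is bonded to C8, a stereocentre that bears one hydrogen, a methyl group and the nitrogen N9. N9 in turn bears one hydrogen and a methyl group. The two heteroatoms change places across the carbon-carbon bond between C4 and C8. C4-O2 breaks and C8-N9 breaks, while C4-N9 forms and C8-O2 forms. At the saddle point the reacting atoms C4, N9, C8 and O2 form a ring of four atoms. What is new in the product `C[NH:9][CH2:4][C@H:8](C)[O:2]C` is the pair of bonds C4-N9 and C8-O2: the methylene carbon C4 now bears the methylamino group, and C8, beside its hydrogen and methyl group, now bears the methoxy group. The geometries come from B3LYP-D3(BJ)/def2-SVP; the barriers, electronic energies in the gas phase, count from the minimum at the reactant end of the path. This step's barrier is 80.9 kcal/mol at B3LYP-D3(BJ)/def2-SVP and 79.8 kcal/mol at ωB97M-V/def2-TZVP: it moves by -1.1 kcal/mol. Of its class 107 steps are computed alike: for them that move has a median of +1.4 kcal/mol, and eight of ten lie between -1.9 kcal/mol and +6.9 kcal/mol: this step lies inside that span. The class's median move, +1.4 kcal/mol, is smaller than the allowance, so it is the allowance that counts; the barrier at ωB97M-V/def2-TZVP of a next step computed alike is estimated by its barrier at B3LYP-D3(BJ)/def2-SVP with the class's median added, give or take 5.5 kcal/mol: it held in eight of ten or more of these steps. With nothing added this step's barriers at B3LYP-D3(BJ)/def2-SVP and at ωB97M-V/def2-TZVP lie 1.1 kcal/mol apart; with the median added the sum reads 82.3 kcal/mol and misses by 2.5 kcal/mol: within the allowance; on this step the median added makes the miss larger, not smaller. This step is one of the 107 steps counted.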